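`O=[C:5]1[CH:1]=[C:4](c2ccccc2)[C@H:6]1C1CC1`

What actually sits on this four-membered ring? The carbonyl carbon C5 carries the oxygen and is bonded to C1 and C6. C1 carries one hydrogen and a double bond to C4. C4 carries the phenyl group. C6 carries one hydrogen and the cyclopropyl group, and it is the stereocentre as drawn. The reaction as drawn is `O=[C:5]1[CH:1]=[C:4](c2ccccc2)[C@H:6]1C1CC1>>O=[C:5]=[CH:1]/[C:4](c1ccccc1)=[CH:6]/C1CC1`. Reading the two sides against each other, C5-C6 breaks, C5-C1 rises to a double bond, C4-C6 rises to a double bond, and C1-C4 drops to a single bond. As drawn, from left to right, this step is an electrocyclic ring opening of a cyclobutenone to a vinylketene.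

What has to be known next? How high is the saddle point of this step, does that height depend on the kind of energy quoted, and where does the step end? A barrier means nothing until its terms are named: barriers are counted from the reactant at its lowest located minimum; unless something else is named they are given in electronic energy, in the gas phase, at ωB97M-V/def2-TZVP//B3LYP-D3(BJ)/def2-SVP. For the step in hand, the calculation finds a barrier in electronic energy above the reactant at its lowest located minimum at ωB97M-V/def2-TZVP//B3LYP-D3(BJ)/def2-SVP in the gas phase that comes to 26.8 kcal/mol.

Is that bare figure the one to quote? Zero-point energy is the first thing to ask about, and the step shows a barrier in electronic energy with zero-point energy above the reactant at its lowest located minimum at ωB97M-V/def2-TZVP//B3LYP-D3(BJ)/def2-SVP in the gas phase that comes to 25.0 kcal/mol. Enthalpy comes next, with a barrier in enthalpy above the reactant at its lowest located minimum at ωB97M-V/def2-TZVP//B3LYP-D3(BJ)/def2-SVP in the gas phase that comes to 25.1 kcal/mol.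

The free energy of activation is the free-energy difference between the saddle point and the reactant, the quantity that governs how fast a step runs. What is its value here? The computed answer is a barrier in free energy (harmonic, 1 atm) above the reactant at its lowest located minimum at ωB97M-V/def2-TZVP//B3LYP-D3(BJ)/def2-SVP in the gas phase that comes to 25.1 kcal/mol. Going from electronic energy to free energy (harmonic, 1 atm) at B3LYP-D3(BJ)/def2-SVP in the gas phase lowers the barrier, counted from the reactant at its lowest located minimum, by 1.7 kcal/mol. A sceptic then asks about the low modes, which are treated after Grimme in a barrier in free energy (low modes after Grimme, 1 atm) above the reactant at its lowest located minimum at ωB97M-V/def2-TZVP//B3LYP-D3(BJ)/def2-SVP in the gas phase that comes to 25.1 kcal/mol. And the standard state? Moving to the final setting, the step has a barrier in free energy (low modes after Grimme, 1 M) above the reactant at its lowest located minimum at ωB97M-V/def2-TZVP//B3LYP-D3(BJ)/def2-SVP in the gas phase that comes to 25.1 kcal/mol.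

Where does the step lead? The step has a 2.5 kcal/mol reaction energy in electronic energy between the minima at the two ends of the path at ωB97M-V/def2-TZVP//B3LYP-D3(BJ)/def2-SVP in the gas phase. It also shows a 1.3 kcal/mol reaction energy in electronic energy between the minima at the two ends of the path at B3LYP-D3(BJ)/def2-SVP in the gas phase.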